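Let us put the fork on the board. The starting structures are the same on both branches: `N#C[C:5]#[N+:7][O-:8]`, whose oxygen O8 carries the formal negative charge and whose nitrogen N7 carries the positive one, and the alkene `N#C/[CH:9]=[CH:1]/Cl`, in which C9 bears the cyano group and C1 bears the chlorine. The three-atom unit C5, N7, O8 offers its two ends to the two alkene carbons, and there are two ways round to do that.

On the cyano-bearing carbon at oxygen path we write `N#C[C:5]#[N+:7][O-:8].N#C/[CH:9]=[CH:1]/Cl>>N#C[C:5]1=[N:7][O:8][C@@H:9](C#N)[C@@H:1]1Cl`. Here C5-C1 forms and O8-C9 forms, and the ring as drawn is `N#CC1=NO[C@@H](C#N)[C@@H]1Cl`, with the cyano-bearing carbon next to the ring oxygen. On the cyano-bearing carbon at carbon path we write `N#C[C:5]#[N+:7][O-:8].N#C/[CH:9]=[CH:1]/Cl>>N#C[C:5]1=[N:7][O:8][C@H:1](Cl)[C@H:9]1C#N`. Now C5-C9 forms and O8-C1 forms, and the ring is `N#C[C:5]1=[N:7][O:8][C@H:1](Cl)[C@H:9]1C#N`, with the chlorine-bearing carbon next to the ring oxygen. In both drawings the bond between C1 and C9 becomes a single bond, the triple bond between C5 and N7 becomes a double bond, and the ring has five members. In both branches the reacting atoms form a ring of five atoms at the transition state.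

What is open, then? How close have the two ends come at each saddle point? How far have the new bonds changed? How evenly do the bond changes run? How high is each barrier from the common zero, and what is the gap?

We take the cyano-bearing carbon at oxygen path to begin with and look at its geometry. The optimised saddle point has lengths of 2.12 Å for C5-C1 and 2.33 Å for O8-C9 at the transition state of the cyano-bearing carbon at oxygen path. Distances alone do not tell us how much bonding there is, and for that we need a convention: bond orders are Wiberg bond orders in the IAO basis, at B3LYP-D3(BJ)/def2-SVP. With that in hand, on average the two forming bonds stand at 29% of their change in bond order at the transition state of the cyano-bearing carbon at oxygen path. As a gauge of how evenly all the changing bonds move, the calculation returns a synchronicity of 0.80 at the transition state of the cyano-bearing carbon at oxygen path.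

Now we turn to the cyano-bearing carbon at carbon path and ask the same questions. Its saddle point shows lengths of 2.17 Å for C5-C9 and 2.27 Å for O8-C1 at the transition state of the cyano-bearing carbon at carbon path. For the bonding, on average the two forming bonds stand at 29% of their change in bond order. The evenness comes out as a synchronicity of 0.86 at the transition state of the cyano-bearing carbon at carbon path.

Where on the way from reactants to ring do these saddle points lie? By the computed bond orders, the transition state is early in both paths.

Now the energies, and a word on bookkeeping as we reach them: what follows is electronic energy at ωB97M-V/def2-TZVP on geometries from B3LYP-D3(BJ)/def2-SVP in the gas phase wherever nothing else is named, with each barrier counted from the separated molecules. Both branches start from the same two molecules, which gives us one zero for the two barriers. In the calculation, from the cyano-bearing carbon at carbon path to the cyano-bearing carbon at oxygen path the barrier in electronic energy above the separated molecules at ωB97M-V/def2-TZVP//B3LYP-D3(BJ)/def2-SVP in the gas phase goes up by 1.1 kcal/mol, from 16.2 kcal/mol to 17.3 kcal/mol. As for the verdict, the cyano-bearing carbon at carbon path is favoured over the cyano-bearing carbon at oxygen path, of the paths computed.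

What sets the two transition states apart? We go one question at a time. How do the mean shares of bond change compare? The mean share of their change in bond order that the two forming bonds have made at the transition state of the cyano-bearing carbon at carbon path, 29%, and that at the transition state of the cyano-bearing carbon at oxygen path, 29%, are about the same. And the evenness of the bond changes? The synchronicity at the transition state of the cyano-bearing carbon at carbon path, 0.86, is larger than that at the transition state of the cyano-bearing carbon at oxygen path, 0.80. What about the two rings at the end of each branch? For the products, the reaction energy in electronic energy between the separate, relaxed molecules of the two sides at ωB97M-V/def2-TZVP//B3LYP-D3(BJ)/def2-SVP in the gas phase on the cyano-bearing carbon at carbon path, -45.1 kcal/mol, is lower than that on the cyano-bearing carbon at oxygen path, -42.0 kcal/mol.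

One more question remains on the board: what do the barriers look like at the level of the geometries themselves? There, the barrier in electronic energy above the separated molecules at B3LYP-D3(BJ)/def2-SVP in the gas phase on the cyano-bearing carbon at carbon path, 13.5 kcal/mol, and that on the cyano-bearing carbon at oxygen path, 13.6 kcal/mol, are about the same.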